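Here is the step for today: `FC(F)(F)[C:2](=[CH2:4])[CH2:1][CH2:5][C:7](C(F)(F)F)=[CH2:8]>>FC(F)(F)[C:2]([CH2:4][CH2:8][C:7](C(F)(F)F)=[CH2:5])=[CH2:1]`. Start with what sits on the reacting atoms; the drawing tells you. Which groups do you see? C2 carries a trifluoromethyl group, and C7 carries another one. Each of these two carbons is the inner carbon of a double bond: C2 is doubly bonded to C4, and C7 is doubly bonded to C8. C4 and C8 are methylene ends, with two hydrogens each and no other substituent. What lies between C2 and C7? A chain of two methylene carbons, C1 and C5, joined to each other by a single bond. C1 hangs on C2, and C5 hangs on C7. Each of them bears only its two hydrogens. So each trifluoromethyl group stands directly on a reacting carbon, and the carbon of that group has no bond on the list of changes.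

As drawn, from left to right, this step is a Cope rearrangement.

Now walk through the step atom by atom. What has to change? The new bond is C4-C8: the two methylene ends join. The bond that breaks is C1-C5, the single bond in the middle of the chain. Around these two, C2-C1 rises to a double bond and C5-C7 rises to a double bond, and C4-C2 drops to a single bond and C7-C8 drops to a single bond.

What do you get? Read the product along its chain. C1 is now a methylene end, doubly bonded to C2, which still carries its trifluoromethyl group. C2 is joined to C4, C4 to C8, and C8 to C7. C7, with its trifluoromethyl group, is doubly bonded to C5, the other methylene end. Now compare the two sides. The plain structures are identical: `C=C(CCC(=C)C(F)(F)F)C(F)(F)F` on the left, `C=C(CCC(=C)C(F)(F)F)C(F)(F)F` on the right. Only the labels tell them apart: C4 and C8 are the linking pair in the product, and C1 and C5 are its ends. Both sides are open chains as drawn. And at the saddle point? There the reacting atoms C4, C2, C1, C5, C7 and C8 form a ring of six atoms, in the shape of a boat.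

Counted from the minimum at the reactant end of the path, the energies are electronic, at B3LYP-D3(BJ)/def2-SVP in the gas phase; how far a bond has come is measured by the share made of its change in Wiberg bond order from end to end of the path. The barrier comes to 39.0 kcal/mol, the reaction energy to 0.0 kcal/mol. The saddle point has C4-C8 at 2.15 Å (bond order 0.44) and C1-C5 at 2.15 Å (bond order 0.44). The 509 steps of its class, computed alike, have a median of 49% for how far the two forming and breaking bonds have come at the saddle point, and eight of ten lie between 47% and 53%; here it is 50% on the mean: this step lies inside that span. These steps split at their median reaction energy, -2.0 kcal/mol: the half with the lower reaction energies has its saddle points at a median of 48%, the other half at 50%: in this class the bonds have come less far at the saddle points of the steps with the lower reaction energies; this step is of the half with the higher reaction energies. Its class beside two others computed alike, in the order of their median reaction energies; each gives that median and the median of how far the bonds have come at the saddle points: 149 steps of the kind a 1,3-dipolar cycloaddition of a nitrile imine to an alkyne: -107.9 kcal/mol, 15%; 299 steps of the kind a 1,3-dipolar cycloaddition of a sulfine (a thiocarbonyl oxide) to an alkene: -30.6 kcal/mol, 37%; this step's own class, 509 steps: -2.0 kcal/mol, 49%. A next step of this step's class has 4 points to allow for around the class's median: eight of ten or more of its steps keep within that; less far the lower that next step's reaction energy. At the more reliable ωB97M-V/def2-TZVP the median reaction energy for the 1,3-dipolar cycloaddition of a sulfine to an alkene would be about -27 kcal/mol in place of -30.6 kcal/mol.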